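`Cl[C:8]1=[C:4](c2ccccc2)[O:2][C:3](=[O:9])[C:10]1=[O:1]>>[O+:9]#[C-:3].Cl[C:8]([C:4](c1ccccc1)=[O:2])=[C:10]=[O:1]`

`c1ccc([C:4]2=[C:8](C3OCCO3)[C:10](=[O:1])[C:3](=[O:9])[O:2]2)cc1>>[O+:9]#[C-:3].c1ccc([C:4](=[O:2])[C:8](C2OCCO2)=[C:10]=[O:1])cc1`

One class holds both reactions shown: taken from left to right as drawn, either one is a loss of carbon monoxide from a furan-2,3-dione to an alpha-oxoketene.

The one change between the two structures: C8 carries a chlorine atom in the chloro member, and in the 1,3-dioxolan-2-yl member it carries a 1,3-dioxolan-2-yl ring, joined through the carbon between that ring's two oxygens. On the left-hand side of each reaction stands one molecule, with a five-membered ring running O2, C3, C10, C8, C4 and back to O2. C3 carries the carbonyl oxygen O9, and C10 carries the carbonyl oxygen O1. On the right-hand side stand two molecules: carbon monoxide, made of C3 and O9, and an open chain in which O1, C10 and C8 form the ketene unit, with C4 and O2 as a ketone carbonyl on C8.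

The bond changes are the same for both members. Gone from the right-hand side are O2-C3 and C3-C10. The right-hand side has no new connection between atoms; what it has are new multiple bonds. O2-C4 and C10-C8 are drawn single on the left and double on the right, and C3-O9 is drawn double on the left and triple on the right. C8-C4 is drawn double on the left and single on the right.

The changed group sits on C8 on both sides, an atom with two changing bonds, C10-C8 and C8-C4. Next to C8 stands C10, one end of the broken C3-C10.

Structures are not part of the comparison: reactants and products are the gas-phase ones in both media; reaction energies are ranked with their signs, the more negative being the lower, and not ranked at 1.0 kcal/mol or less apart; only the medium changes; the reaction energies stay electronic and at B3LYP-D3(BJ)/def2-SVP; either member's reaction energy is a difference between the separate, relaxed molecules of the two sides: right-hand side less left-hand side.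

The reaction energies in the gas phase are 29.1 kcal/mol (the chloro member) and 23.4 kcal/mol (the 1,3-dioxolan-2-yl member); the difference comes to 5.7 kcal/mol, and the lower value belongs to the 1,3-dioxolan-2-yl member.

The chloro member has a reaction energy of 29.8 kcal/mol in a conductor-like polarizable continuum model of acetonitrile, the 1,3-dioxolan-2-yl member one of 23.8 kcal/mol; the difference comes to 6.0 kcal/mol, and the lower value belongs to the 1,3-dioxolan-2-yl member.

On paper, the 1,3-dioxolan-2-yl member's reaction forwards and the chloro member's backwards add up to an exchange, whose energy is the 1,3-dioxolan-2-yl member's reaction energy less the chloro member's.

As the medium changes, the chloro member's reaction energy shifts by +0.7 kcal/mol, the 1,3-dioxolan-2-yl member's by +0.4 kcal/mol; the difference was -5.7 kcal/mol and becomes -6.0 kcal/mol: a change of 0.3 kcal/mol.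

Within the class (341 counted pairs from 235 reactions), by size, reaction energies shift by 1.7 kcal/mol in the median and differences change by 0.4 kcal/mol; eight in ten differences change by no more than 1.0 kcal/mol; a lower member can be named in the gas phase in 196 pairs: in the conductor-like model of acetonitrile the same member is lower in 185, the other in 1, and the call is too close in 10; this pair was itself counted.

In the case of one more pair from this class, no correction is applied: the difference in the gas phase is taken over in the conductor-like model of acetonitrile, and eight times out of ten that misses by 1.0 kcal/mol or less; in 185 of the 196 ranked pairs the lower member stays the same; one reaction energy alone shifts by 1.7 kcal/mol in the median, at least double the 0.4 kcal/mol of a difference; the 1.0 kcal/mol reflects how the differences scatter, not how accurate the continuum model is.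

Held against that rule, this pair's difference changes by 0.3 kcal/mol, within the rule's 1.0 kcal/mol; and the 1,3-dioxolan-2-yl member keeps the lower reaction energy from the gas phase to the conductor-like model of acetonitrile.

How often such an estimate holds was counted on some computed cases of the class; for further cases it may hold less often.

With the geometries unchanged, a better level, ωB97M-V/def2-TZVP, gives gas-phase reaction energies of +19.8 kcal/mol for the chloro member and +15.3 kcal/mol for the 1,3-dioxolan-2-yl member.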